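`C[CH:8]=[N+:1]=[N-:2].CC(C)(C)C[C:3]#[CH:4]`

The ring to keep in view has five atoms at the saddle point, C8, N1, N2, C3 and C4, and all of them are labelled in the reaction as drawn: `C[CH:8]=[N+:1]=[N-:2].CC(C)(C)C[C:3]#[CH:4]>>CC(C)(C)C[C:3]1=[CH:4][C@H:8](C)[N:1]=[N:2]1`. The step drawn here, read from left to right, is a 1,3-dipolar cycloaddition of a diazo compound to an alkyne. In `C[CH:8]=[N+:1]=[N-:2]`, C8 carries a methyl group and one hydrogen and is doubly bonded to N1, and N2 is the end atom of the diazo unit. In `[CH:4]#[C:3]CC(C)(C)C`, C4 is the alkyne end that carries hydrogen, and C3 carries the chain ending in a tert-butyl group. Two bonds form, C8-C4 and N2-C3. C8-N1 drops to a single bond, and C4-C3, triple on the left, is double on the right. The product `C[C@H:8]1[CH:4]=[C:3](CC(C)(C)C)[N:2]=[N:1]1` is a five-membered ring, with C8 as its one stereocentre.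

The saddle point and the minima on both sides were optimised at B3LYP-D3(BJ)/def2-SVP, and every other level here is a single point on those structures. How high is the barrier on the way to this ring? What does the reaction energy come to? And how far do the two numbers differ from level to level?

For the starting numbers, energies are given in electronic energy at B3LYP-D3(BJ)/def2-SVP in the gas phase and a barrier is counted from the separated molecules, unless something else is named. The calculation gives a barrier that comes to 11.6 kcal/mol above the separated molecules, in electronic energy at B3LYP-D3(BJ)/def2-SVP in the gas phase. Making the ring comes with a reaction energy of -56.0 kcal/mol between the separate, relaxed molecules of the two sides, in electronic energy at B3LYP-D3(BJ)/def2-SVP in the gas phase.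

Now keep the basis set and swap the functional. The first swap brings a barrier that comes to 10.9 kcal/mol above the separated molecules, in electronic energy at PBE0-D3(BJ)/def2-SVP//B3LYP-D3(BJ)/def2-SVP in the gas phase. Going from B3LYP-D3(BJ)/def2-SVP to PBE0-D3(BJ)/def2-SVP//B3LYP-D3(BJ)/def2-SVP, in electronic energy in the gas phase, moves the barrier, counted from the separated molecules, by 0.7 kcal/mol: the two values count as about the same. This single point puts the whole step at a reaction energy of -64.5 kcal/mol between the separate, relaxed molecules of the two sides, in electronic energy at PBE0-D3(BJ)/def2-SVP//B3LYP-D3(BJ)/def2-SVP in the gas phase.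

The second swap brings a barrier that comes to 14.6 kcal/mol above the separated molecules, in electronic energy at ωB97X-D/def2-SVP//B3LYP-D3(BJ)/def2-SVP in the gas phase. Going from B3LYP-D3(BJ)/def2-SVP to ωB97X-D/def2-SVP//B3LYP-D3(BJ)/def2-SVP, in electronic energy in the gas phase, raises the barrier, counted from the separated molecules, by 3.0 kcal/mol. The whole step here stands at a reaction energy of -62.0 kcal/mol between the separate, relaxed molecules of the two sides, in electronic energy at ωB97X-D/def2-SVP//B3LYP-D3(BJ)/def2-SVP in the gas phase.

Keep that last functional and change the basis set. The result is a barrier that comes to 15.2 kcal/mol above the separated molecules, in electronic energy at ωB97X-D/6-311+G(d,p)//B3LYP-D3(BJ)/def2-SVP in the gas phase. Going from B3LYP-D3(BJ)/def2-SVP to ωB97X-D/6-311+G(d,p)//B3LYP-D3(BJ)/def2-SVP, in electronic energy in the gas phase, raises the barrier, counted from the separated molecules, by 3.6 kcal/mol. For the whole step there is a reaction energy of -59.2 kcal/mol between the separate, relaxed molecules of the two sides, in electronic energy at ωB97X-D/6-311+G(d,p)//B3LYP-D3(BJ)/def2-SVP in the gas phase.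

Return to the functional of the geometry's own level, and again change the basis set alone. Here the calculation finds a barrier that comes to 10.1 kcal/mol above the separated molecules, in electronic energy at B3LYP-D3(BJ)/6-31G(d)//B3LYP-D3(BJ)/def2-SVP in the gas phase. Going from B3LYP-D3(BJ)/def2-SVP to B3LYP-D3(BJ)/6-31G(d)//B3LYP-D3(BJ)/def2-SVP, in electronic energy in the gas phase, lowers the barrier, counted from the separated molecules, by 1.5 kcal/mol. The step from reactants to product comes with a reaction energy of -59.8 kcal/mol between the separate, relaxed molecules of the two sides, in electronic energy at B3LYP-D3(BJ)/6-31G(d)//B3LYP-D3(BJ)/def2-SVP in the gas phase.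

One level remains, and it changes functional and basis set at once. It returns a barrier that comes to 16.4 kcal/mol above the separated molecules, in electronic energy at M06-2X/def2-TZVP//B3LYP-D3(BJ)/def2-SVP in the gas phase. Going from B3LYP-D3(BJ)/def2-SVP to M06-2X/def2-TZVP//B3LYP-D3(BJ)/def2-SVP, in electronic energy in the gas phase, raises the barrier, counted from the separated molecules, by 4.8 kcal/mol. The whole step then stands at a reaction energy of -53.5 kcal/mol between the separate, relaxed molecules of the two sides, in electronic energy at M06-2X/def2-TZVP//B3LYP-D3(BJ)/def2-SVP in the gas phase.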